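Which bonds change in `CC(=O)OC[C@:8]1(c2ccccc2)[CH2:7][C:2](=O)[O:9]1>>CC(=O)OC[C:8](c1ccccc1)=[CH2:7].O=[C:2]=[O:9]`, what barrier does this step have, and what is to be allowed for on a next step of its class?

The step drawn here, read from left to right, is a loss of carbon dioxide from a beta-lactone ([2+2] cycloreversion to an alkene).

The bonds to break are C7-C2 and C8-O9. No bond forms between atoms that are unbonded in the reactant; C7-C8 and O9-C2 each rise to a double bond.

The reactant `CC(=O)OC[C@:8]1(c2ccccc2)[CH2:7][C:2](=O)[O:9]1` carries a lactone ring of four atoms: C8, C7, C2 and O9. C2 is the carbonyl carbon of that ring. It bears an exocyclic oxygen by a double bond and is singly bonded to C7 and O9. O9 is the ring oxygen and links C2 to C8. C7 is a methylene carbon between C2 and C8, with two hydrogens and no other substituent. C8 is a quaternary stereocentre: it bears the ring atoms C7 and O9, a phenyl group and an acetoxymethyl group. That last group holds an acetate ester, joined to C8 through a methylene carbon. None of its atoms carries a label, and the phenyl group carries none either. No atom in the reactant or in the products has a formal charge.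

On the right of the arrow the four-membered ring is gone. What is new is the C7-C8 double bond of `[CH2:7]=[C:8](COC(C)=O)c1ccccc1`, with C7 as a terminal methylene and C8 as an alkene carbon holding the phenyl and acetoxymethyl groups, and the molecule `O=[C:2]=[O:9]`, in which C2 holds two double bonds to oxygen, one of them to O9.

On geometries from B3LYP-D3(BJ)/def2-SVP throughout: electronic energies in the gas phase, with barriers from the reactant at its lowest located minimum.

This step's barrier reads 40.5 kcal/mol at M06-2X/def2-TZVP and 39.7 kcal/mol at ωB97M-V/def2-TZVP, a move by -0.8 kcal/mol.

Of its class 167 steps are computed alike: for them that move has a median of -0.6 kcal/mol, and eight of ten lie between -1.2 kcal/mol and 0.0 kcal/mol: this step lies inside that span.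

Add the class's median to a barrier at M06-2X/def2-TZVP: in eight of ten or more of these steps the sum lay within 0.6 kcal/mol of the barrier at ωB97M-V/def2-TZVP; on a next step of the class allow for as much.

For this step too the sum came within the allowance: 39.9 kcal/mol, 0.2 kcal/mol from its barrier at ωB97M-V/def2-TZVP; with nothing added the two barriers lie 0.8 kcal/mol apart; this step is itself among the 167 steps counted.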